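`CN=[C:6]=[N:3]C.c1ccc([C:7](=[O:2])[OH:4])nc1`

What does this step do to its atoms, and what does its reaction energy come to?

Start with the groups at the reacting atoms: each nitrogen of the carbodiimide carries a methyl group, and the acid's carbon C7 carries a pyridine ring, joined through the ring carbon next to the ring nitrogen, in the step drawn as `CN=[C:6]=[N:3]C.c1ccc([C:7](=[O:2])[OH:4])nc1>>C/N=[C:6](/[NH:3]C)[O:2][C:7](c1ccccn1)=[O:4]`.

The step drawn here, read from left to right, is an addition of a carboxylic acid to a carbodiimide over a ring of six, giving the O-acylisourea.

The left side holds two molecules. The first, `CN=[C:6]=[N:3]C`, is the carbodiimide, with its central carbon C6 doubly bonded to N3. The second, `[O:2]=[C:7]([OH:4])c1ccccn1`, is the carboxylic acid: C7 is doubly bonded to O2 and singly bonded to O4, and O4 holds the acidic hydrogen H4. The right side holds one molecule, `C/N=C(/NC)OC(=O)c1ccccn1`, the O-acylisourea.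

Two bonds are new on that side. N3-H4 forms, which gives N3 the hydrogen that O4 held, and C6-O2 forms, which joins the central carbon of the carbodiimide to the doubly bonded oxygen of the acid. O4-H4 breaks. N3-C6 drops to a single bond, O2-C7 drops to a single bond, and C7-O4 rises to a double bond. In the product O2 is the bridging oxygen between C6 and C7, and O4 is the carbonyl oxygen on C7.

The geometries, the harmonic frequencies and the energies all come from one level, B3LYP-D3(BJ)/def2-SVP in the gas phase; throughout this class two molecules become one; for both reaction energies the reactant side's energy is taken off the product side's: a difference between the separate, relaxed molecules of the two sides; each species counts as an ideal gas at 1 atm, 298.15 K. This step's reaction energy: -21.4 kcal/mol in electronic energy, -6.4 kcal/mol in free energy; the correction is +15.0 kcal/mol. +13.0 kcal/mol is the entropy term by itself: two freely moving molecules have become one, which trades translation and rotation for vibration; zero-point energy and thermal enthalpy make up the other +2.0 kcal/mol of the correction. For the 22,021 computed steps of whatever class in which two molecules become one, the largest with 28 non-hydrogen atoms, the middle one of the corrections is +18.1 kcal/mol; four in five stay between +16.1 kcal/mol and +19.7 kcal/mol; for a step whose class is not counted, that gives: electronic reaction energy plus 18.1 kcal/mol, margin 2.0 kcal/mol. That margin comes from the classes counted, most of them cycloadditions, and does not hold for every class: many steps that join two molecules add only about 15 kcal/mol. Counting this class alone, 49 steps give a median correction of +15.1 kcal/mol, four in five between +14.5 kcal/mol and +16.5 kcal/mol; this step's own correction lies inside that range. The reaction energy in free energy of a further step of this class is estimated by its electronic reaction energy plus 15.1 kcal/mol, the margin being 1.4 kcal/mol (how far that range reaches from its median); such a margin covers the correction alone and says nothing of how accurate either reaction energy is. On this step, by the count of molecules alone, -21.4 kcal/mol plus 18.1 kcal/mol gives -3.3 kcal/mol, 3.1 kcal/mol from the computed -6.4 kcal/mol: outside the count's margin of 2.0 kcal/mol. The class's rule on this step: -21.4 kcal/mol plus 15.1 kcal/mol gives -6.3 kcal/mol, 0.1 kcal/mol from the computed -6.4 kcal/mol, inside the class's margin of 1.4 kcal/mol; the nearer estimate is the class's.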